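`C[C:7]1(C)[CH:3]=[CH:2][CH:6]=[C:1](c2ncco2)[S:9]1>>C[C:7](C)=[CH:3]/[CH:2]=[CH:6]\[C:1](c1ncco1)=[S:9]`

`CCO[C:1]1=[CH:6][CH:2]=[CH:3][C:7](C)(C)[S:9]1>>CCO[C:1](/[CH:6]=[CH:2]\[CH:3]=[C:7](C)C)=[S:9]`

Read from left to right, both reactions drawn here are of one class: each is a six-electron ring opening of a 2H-thiopyran, in which the bond from sulfur to the saturated ring carbon breaks, to an open-chain thiocarbonyl compound with a cis middle double bond.

Same in both: a six-membered ring of one sulfur and five carbons. Going round it, the atoms are S9, C7, C3, C2, C6 and C1, with double bonds at C3-C2 and C6-C1. C7 is the saturated ring carbon and carries two methyl groups, while C3, C2 and C6 each carry one hydrogen. S9-C7 breaks and the ring opens; no bond forms between atoms that were unconnected. S9-C1, C7-C3 and C2-C6 each rise to a double bond. C3-C2 and C6-C1 each drop to a single bond.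

The one changed group sits on C1. In the oxazol-2-yl member, C1 bears a five-membered ring containing nitrogen and oxygen, attached through the carbon between those two atoms. In the ethoxy member, C1 bears an ethoxy group, attached through its oxygen. C1 is bonded to S9, which puts the group next to the breaking bond, on a carbon that stays bonded to sulfur. Each product is an open chain, with the two methyl groups on C7 at one end and the thiocarbonyl carbon C1, still carrying its group, at the other.

No structure is optimised anew for the other kind of energy: geometries and harmonic frequencies are those of B3LYP-D3(BJ)/def2-SVP; two barriers that lie 1.0 kcal/mol or less apart count as too close to call; all barriers here come from one level, B3LYP-D3(BJ)/def2-SVP, in the gas phase; the zero of both barriers is the reactant at its lowest located minimum; for the free energies every molecule counts as an ideal gas at 1 atm and 298.15 K.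

The oxazol-2-yl member's barrier stands at 23.9 kcal/mol and the ethoxy member's at 16.4 kcal/mol in electronic energy; the ethoxy member's is the lower by 7.5 kcal/mol.

In free energy the barrier is 22.3 kcal/mol for the oxazol-2-yl member and 15.3 kcal/mol for the ethoxy member; the gap is 7.0 kcal/mol, and the lower barrier is the ethoxy member's.

The change from electronic energy to free energy moves the oxazol-2-yl member's barrier by -1.6 kcal/mol and the ethoxy member's by -1.1 kcal/mol; the gap between the two, counted as the ethoxy member's barrier less the oxazol-2-yl member's, changes from -7.5 kcal/mol to -7.0 kcal/mol, by 0.5 kcal/mol.

Across 263 counted pairs of 242 reactions in this class, a single barrier moves by a median of 1.6 kcal/mol, the gap of a pair by a median of 0.2 kcal/mol, signs left aside; eight of ten gaps stay within 0.7 kcal/mol; among the 160 pairs with a called gap in electronic energy the order is the same in free energy for 150, the other way round for none and too close to call for 10; the count takes in this pair too.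

As for a further pair of this class, the gap in electronic energy stands for the gap in free energy, give or take 0.7 kcal/mol in eight cases of ten; a single barrier is another matter: its median move, 1.6 kcal/mol, is at least twice the gap's, 0.2 kcal/mol; these numbers are on the change of the kind of energy alone, not on how true the harmonic treatment is.

For this pair the gap's move is 0.5 kcal/mol: within the 0.7 kcal/mol that covers eight cases of ten; the order of the two holds, with the ethoxy member the lower in electronic energy as in free energy.

How often such an estimate holds was counted on some computed cases of the class; for further cases it may hold less often.

Outside that comparison, on the same geometries, the more reliable ωB97M-V/def2-TZVP gives electronic barriers of 32.1 kcal/mol for the oxazol-2-yl member and 25.4 kcal/mol for the ethoxy member.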